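`C[c:1]1[n:4][n:3](-c2ccoc2)[c:2](=O)[o:9]1`

Look for C1-O9 and N3-C2 in this reaction: `C[c:1]1[n:4][n:3](-c2ccoc2)[c:2](=O)[o:9]1>>C[C:1]#[N+:4][N-:3]c1ccoc1.O=[C:2]=[O:9]`.

The step drawn here, read from left to right, is a loss of carbon dioxide from a 1,3,4-oxadiazol-2(3H)-one to a nitrile imine.

What has to be broken? Two bonds of the ring, C1-O9 and N3-C2. And what has to be made? You will find no new bond between atoms that were apart in the reactant. What is made here is extra bond order between atoms that are already neighbours.

So take the reactant, `C[c:1]1[n:4][n:3](-c2ccoc2)[c:2](=O)[o:9]1`, and walk round its five-membered ring: C1, N4, N3, C2, O9, and back to C1. What does each atom carry? C1 bears a methyl group. N4 bears nothing beyond its two ring neighbours, C1 and N3. N3 bears a furan ring, bonded through a ring carbon that has no bond to the furan oxygen. C2 bears a carbonyl oxygen outside the ring, and O9 links C2 to C1. The methyl group, the furan ring and the carbonyl oxygen have no bond on our list of changes.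

Now cut the ring at C1-O9 and at N3-C2. How many pieces do you get? Two: one holds C1, N4 and N3, the other holds C2 and O9.

What is new in them? C2-O9 rises to a double bond, and C2 now bears two doubly bonded oxygens in `O=C=O`. In `C[C:1]#[N+:4][N-:3]c1ccoc1`, C1-N4 rises to a triple bond. C1 now bears the methyl group and N4, N4 carries a formal positive charge, and N3 carries a formal negative charge and keeps the furan ring.

B3LYP-D3(BJ)/def2-SVP, gas phase, for energies, geometries and harmonic frequencies alike; in this class one molecule passes through the saddle point, and both barriers count from the reactant at its lowest located minimum.

Added here is the change in zero-point energy, the energy that a molecule's vibrations keep even at absolute zero.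

This reaction's barrier: 54.0 kcal/mol in electronic energy, 50.4 kcal/mol with zero-point energy; the correction is -3.6 kcal/mol.

Four in five of 83 counted reactions of the class show a correction from -3.6 kcal/mol to -3.0 kcal/mol, median -3.3 kcal/mol.

What to try on a further reaction of the class: take off 3.3 kcal/mol, allow a margin of 0.3 kcal/mol; at least four cases in five stayed inside that.

What the median correction gives here, 50.7 kcal/mol, misses the computed 50.4 kcal/mol by 0.3 kcal/mol: inside the margin.

How often such an estimate holds was counted on some computed cases of the class; for further cases it may hold less often.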